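`CO/[C:4](=[C:8](\C)[CH-:2][N+:6](C)=[CH2:5])[CH3:3]`

At the reactant end of the path stands an open chain that runs C3, C4, C8, C2, N6, C5. The two ends of this chain are the methyl carbon C3 and the methylene carbon C5. C4 carries a methoxy group and is double-bonded to C8, which carries a methyl group. C2 holds one hydrogen and the formal negative charge. N6 holds the formal positive charge and a methyl group, and it is double-bonded to C5. Three hydrogens are bonded to C3, and one of them is H3, the atom that travels. The reaction as drawn is `CO/[C:4](=[C:8](\C)[CH-:2][N+:6](C)=[CH2:5])[CH3:3]>>CO[C:4](/[C:8](C)=[CH:2]\[N:6](C)[CH3:5])=[CH2:3]`.

As drawn, from left to right, this step is a [1,6] shift of hydrogen from a methyl group, cis to the dipole on the far carbon of the vinyl group, to the methylene end of a vinyl azomethine ylide, giving an N-methyl-1-aminodiene.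

Read from the two sides of the drawing, H3-C3 breaks and H3-C5 forms. C3-C4 rises to a double bond and C8-C2 rises to a double bond, while C4-C8 drops to a single bond and N6-C5 drops to a single bond. On the right, C3 is a methylene end, C5 is a methyl carbon on N6, and neither C2 nor N6 carries a formal charge. The four carbons C3, C4, C8 and C2 make up the diene of the product, with N6 on C2. The methoxy group stays on C4, and the methyl groups on C8 and N6 stay where they are.

Here the level is B3LYP-D3(BJ)/def2-SVP in the gas phase, energies are told in electronic energy and a barrier is measured from the minimum at the reactant end of the path, save where something else is named. Bond orders are Wiberg bond orders in the IAO basis and charges are IAO charges.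

The atoms to look at are H3 and its two carbons, C3 and C5. At 25% of the stretch of the path in which the bonds change, the electronic energy at B3LYP-D3(BJ)/def2-SVP in the gas phase is 1.4 kcal/mol above the minimum at the reactant end of the path, with H3-C5 at 1.73 Å (bond order 0.19), H3-C3 at 1.17 Å (0.74).

Where on the path does the transition state for this transfer of H3 from C3 to C5 lie? 39% of the stretch of the path in which the bonds change lies before the transition state. Early or late is judged here by the bond orders: on average the two forming and breaking bonds have come 29% of their way at the transition state (early under 40%, late over 60%), which makes it early; the place on the way, in per cent of the stretch, is a second measure. The path has a single stage.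

How high is the barrier to this transfer of H3? The calculation finds a barrier of 2.0 kcal/mol at B3LYP-D3(BJ)/def2-SVP in the gas phase, in electronic energy, above the minimum at the reactant end of the path. Beside it stands a barrier of 4.8 kcal/mol at ωB97M-V/def2-TZVP//B3LYP-D3(BJ)/def2-SVP in the gas phase, in electronic energy, above the minimum at the reactant end of the path.

The bonds to look at here are H3-C5 and H3-C3. At 99% of the stretch of the path in which the bonds change, the electronic energy at B3LYP-D3(BJ)/def2-SVP in the gas phase is 20.0 kcal/mol below the minimum at the reactant end of the path, with H3-C5 at 1.11 Å (bond order 0.89), H3-C3 at 2.00 Å (0.05).

The point at 99% of that stretch is not the path's end: its energy stands 6.1 kcal/mol above the minimum at the product end of the path. The calculation gives a -26.1 kcal/mol reaction energy at B3LYP-D3(BJ)/def2-SVP in the gas phase, in electronic energy, between the minima at the two ends of the path.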